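`Nc1c[n:5][nH:10][cH:12]1>>NC1=[C-:12][NH2+:10][N:5]=C1` is the first reaction and `C1C[CH2:14][N:6]1[CH:1]=[O:4]>>[H][H].C1C[CH:14]=[N:6]1.[O+:4]#[C-:1]` is the second reaction. If I rank these two barriers in electronic energy, do the ranking and the distance between them carry over all the way to free energy?

Structures come ahead of any numbers, starting with the first reaction. The starting material is an aminopyrazole: a five-membered ring of three carbons and two neighbouring nitrogens, with an amino group on one of the carbons. With labels it is `Nc1c[n:5][nH:10][cH:12]1`. N5 is the ring nitrogen that bears no hydrogen. N10 is its neighbour and bears one. C12 sits between N10 and the carbon that holds the amino group, and C12 carries H12. What happens is a hydrogen shift between two atoms that are already bonded to each other. C12-H12 breaks and N10-H12 forms. One bond breaks, one bond forms, and nothing leaves the molecule. The product is `NC1=[C-:12][NH2+:10][N:5]=C1`. In it N10 has two hydrogens and a formal positive charge, while C12 has no hydrogen and a formal negative charge. The ring is still closed and the amino group is untouched. The double bonds are now drawn fixed: one from N5 to the unlabelled ring carbon, and one from the amino-bearing carbon to C12. New at the end are the two formal charges next to each other and a ring carbon with only two partners.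

Now the second reaction. The starting material is an azetidine, a saturated four-membered ring of one nitrogen and three carbons, with a formyl group on the nitrogen. With labels it is `C1C[CH2:14][N:6]1[CH:1]=[O:4]`. N6 is the ring nitrogen. C1 is the formyl carbon, which holds H1 and is doubly bonded to O4. C14 is a ring carbon next to N6, and H14 is one of its hydrogens. Here the molecule comes apart. C1-H1 breaks, C14-H14 breaks, and H1-H14 forms, which gives dihydrogen, `[H][H]`. C1-N6 breaks as well, which frees the formyl carbon and its oxygen as carbon monoxide, `[O+:4]#[C-:1]`, drawn with a triple bond and formal charges on both atoms. N6-C14 rises to a double bond, and what remains of the ring is the cyclic imine `C1C[CH:14]=[N:6]1`. The count is three bonds that break and one that forms. New at the end are two small molecules and a double bond inside the four-membered ring.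

Side by side, read off the drawings alone. Both start from a single nitrogen heterocycle, and in both the ring stays closed. In both a hydrogen leaves a ring carbon that sits next to a ring nitrogen. The differences are many. The rings have different sizes. One ring is unsaturated and the other saturated. One substituent is an amino group that only looks on, and the other is a formyl group that is taken apart. The migrating hydrogen of the pyrazole ends on nitrogen, whereas the azetidine hydrogen ends on another hydrogen. Only one of the two molecules contains oxygen. Counting molecules and hydrogens, the second reaction turns one molecule into three, the first reaction one into one; in both a hydrogen is among the atoms whose bonds form or break.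

Conventions, noted once, ahead of the energies.

The level is ωB97M-V/def2-TZVP on geometries from B3LYP-D3(BJ)/def2-SVP in the gas phase throughout; each barrier is counted from the minimum at the reactant end of the path. The frequencies at B3LYP-D3(BJ)/def2-SVP give the zero-point and thermal terms; the temperature is 298.15 K.

The first reaction's barrier in kcal/mol: electronic energy 83.8; with zero-point energy 80.5; enthalpy 80.3; free energy (harmonic, 1 atm) 80.6; free energy (low modes after Grimme, 1 M) 80.6. The barrier of the second reaction, kind by kind, in kcal/mol: 87.8 (electronic energy), 80.7 (with zero-point energy), 80.9 (enthalpy), 80.7 (free energy, harmonic, 1 atm), 80.6 (free energy, low modes after Grimme, 1 M).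

How far does zero-point energy move each barrier? In the calculation zero-point energy shifts the second reaction's barrier by -7.1 kcal/mol and the first reaction's by -3.3 kcal/mol; 3.8 kcal/mol lies between the two steps, and the lower one is the second reaction's. What does the next change of kind, from enthalpy to free energy, do to each? Here going from enthalpy to free energy (harmonic, 1 atm) moves the first reaction's barrier by +0.3 kcal/mol and the second's by -0.2 kcal/mol: about the same step in both.

Is each zero-point step ordinary for its own kind of reaction? Set against a pool of computed reactions, the first reaction's zero-point step, -3.3 kcal/mol, lies between the first and the last tenth of the 5,363 computed reactions in which one molecule stays one: median -2.2 kcal/mol, first and last tenth -3.9 kcal/mol and -0.9 kcal/mol. For the other pool, among the 1,588 computed reactions in which one molecule ends as more the zero-point step has a median of -4.2 kcal/mol and its first and last tenth at -6.1 kcal/mol and -2.3 kcal/mol: the second reaction's, -7.1 kcal/mol, lies below the first.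

A note on the change of standard state, which comes with the fifth kind of energy.

Moving the standard state from 1 atm to 1 M leaves both free-energy barriers as they are: in each reaction one species goes in and one saddle point comes out.

Back to the question at the top: in electronic energy the second reaction's barrier is the higher by 4.0 kcal/mol; in free energy (low modes after Grimme, 1 M) the two are equal: the gap has closed. Looking at pairs of this kind at large, the zero-point step is the lower for the reaction whose molecule ends as more, as in 73 of 100 pairs of this kind.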